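How high is the barrier for this turn? I go to the drawing.

`S1C[C@H:3]([N:7]([C:4]([CH2:1][CH2:5]CCCC)=[O:2])[CH2:6]1)C(N1CCCC1)=O`

I start at the carbonyl. C4 carries O2, and it is bonded to C1 and N7. From C1 I walk out along the chain. C5 follows C1, and the rest of the heptanoyl chain runs on from there, unbranched. Then I go the other way, into the ring. From N7 I reach C3, a stereocentre with one hydrogen. C3 carries a second carbonyl, and that carbonyl ends in the nitrogen of a pyrrolidine ring. From C3 a methylene leads to sulfur, sulfur leads to C6, and C6 returns to N7. The ring is a thiazolidine.

The step is a turn about the bond from carbon to nitrogen of a tertiary amide. The axis is C4-N7, with O2 and C1 on its carbon end and C3 and C6 on its nitrogen end. The origin of both energies and geometries is OrbMol v2, a neural network potential. The drawing leaves me some questions. Which ring carbon faces O2 at each end of the step? What does the axis do on the way up? Does N7 keep its shape? Does the chain sit still? How much energy does it all cost?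

I begin with the ends of the step. At the outset C3 stands on the side of O2, and at the finish C6 does. Now I follow the torsions. At the top the torsion angle O2-C4-N7-C6 comes to 61°; it is about -165° at the outset and about 10° at the finish. The torsion O2-C4-N7-C3 is about -10° at the outset, -62° at the top and about 170° at the finish. At the top both groups on N7 lean toward O2, one on each face of the carbonyl plane.

I turn to the bonds. C4-N7 runs from 1.37 Å through 1.45 Å at the top to 1.37 Å. C4-O2 is 1.22 Å at the outset, 1.20 Å at the top and 1.22 Å at the finish. At the outset C4-C1 is 1.51 Å, at the top 1.50 Å, at the finish 1.51 Å.

Now I check the nitrogen. The total of the bond angles around N7 is 355° at the outset, about 335° at the top and 358° at the finish.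

The chain is next. The group joined through C1-C4 turns as well. The torsion C5-C1-C4-O2 reads 1° at the top, against about -5° at the outset and about 95° at the finish.

The potential imitates ωB97M-V in def2-TZVPD. The energies come last.

The scale is gas-phase electronic energy, from the starting form, where nothing else is named. I read a climb of 17.9 kcal/mol in electronic energy to the saddle point and a free energy barrier of 17.8 kcal/mol at 298 K (low modes after Grimme). The barrier rests on a single starting conformer. The step ends 1.9 kcal/mol above its start in electronic energy. I also note 16.0 kcal/mol in electronic energy for the reverse step. The free energy of the step at 298 K comes to 2.0 kcal/mol. One last note to myself. Only one of the two ways over the top was followed.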